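Read the groups straight off the drawing, `[H]/N=[CH:9]/C.C=[C:2](C)[NH2:4]>>[H]/N=[C:9](/C)[C:2](=C)C.[NH3:4]`: you see that C9 carries a methyl group, H9 and a double bond to nitrogen, while C2 carries a methyl group, N4 and a double bond to a methylene end. The steps of one class all share one pattern of changing bonds between the same elements; in this step a carbon-carbon bond forms, a hydrogen-nitrogen bond forms, a carbon-hydrogen bond breaks and a carbon-nitrogen bond breaks; the members are steps that start from two molecules, taken from a public data set and computed anew. The class takes in which changing bonds share an atom and leaves out all else in a structure; in size the members go up to 10 non-hydrogen atoms.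

What are the two molecules you start from? The one holding C9 is an imine, `[H]/N=[CH:9]/C`, and its nitrogen bears one hydrogen. The one holding C2 is an enamine, `C=[C:2](C)[NH2:4]`, with N4 as an amino group on the alkene carbon C2. Which bonds change? You break C9-H9 and you break C2-N4. C2-C9 forms, and N4-H9 forms. Which atoms take part at the saddle point? There C2, C9, H9 and N4 form a ring of four atoms, with C9 and H9 coming from the imine and C2 and N4 from the enamine. And what do you get out? In `[H]/N=[C:9](/C)[C:2](=C)C` the new bond C2-C9 joins the imine carbon to the alkene carbon: C9 now bears C2 where it held H9, and C2 bears C9 where it held N4. N4 has taken up H9, and you have ammonia, `N`.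

Both barriers are electronic energies in the gas phase, counted from the separated molecules, on geometries from B3LYP-D3(BJ)/def2-SVP. From M06-2X/def2-TZVP to ωB97M-V/def2-TZVP this step's barrier goes from 79.7 kcal/mol to 79.5 kcal/mol: by -0.2 kcal/mol. Eight of ten of the 130 steps of its class computed alike show a move between -0.9 kcal/mol and +0.5 kcal/mol, with a median of 0.0 kcal/mol: this step lies inside that span. In the median the class hardly moves, by 0.0 kcal/mol: what matters is the allowance; for a next step of this class computed alike, add the class's median to its barrier at M06-2X/def2-TZVP and allow 0.9 kcal/mol either way for the barrier at ωB97M-V/def2-TZVP: in the class itself that held for eight of ten or more of the steps. If nothing is added, this step's barrier at M06-2X/def2-TZVP is 0.2 kcal/mol off the one at ωB97M-V/def2-TZVP; the class's median added gives a sum of 79.7 kcal/mol, 0.2 kcal/mol away: within the allowance. This step is itself among the 130 steps counted.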